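The step as drawn is `COC[C:2](=[CH2:3])[N-:6][N+:1]#[C:4]C>>COC[C:2]1=[N:6][N:1]=[C:4](C)[CH2:3]1`. The step drawn here, read from left to right, is a 1,5-electrocyclisation of an N-vinyl nitrile imine. The one bond that has to be made is C4-C3, and no bond between any two atoms is lost outright. The drawing alters three further bonds: C2-C3 drops to a single bond, N6-C2 rises to a double bond, and C4-N1, a triple bond on the reactant side, stands as a double bond on the product side. The reactant is an open chain with formal charges on two adjacent nitrogens: N6 carries the negative one and N1 the positive one. N6 bears a vinyl unit, whose inner carbon C2 carries a methoxymethyl group and whose outer carbon C3 is a terminal methylene. At the other end of the chain, C4 carries a methyl group. The product has no formal charges. It is a five-membered ring of three carbons and two adjacent nitrogens. C3 stands in it as a ring methylene, joined to C4 by the new bond. The geometries, the harmonic frequencies and the energies all come from one level, B3LYP-D3(BJ)/def2-SVP in the gas phase; each reaction energy is the difference between the reactant and the product, each at its lowest located minimum: what the product side has, less what the reactant side has; in this class one molecule becomes another; 298.15 K, every species an ideal gas at 1 atm. A correction of +3.2 kcal/mol leads from this step's reaction energy of -39.5 kcal/mol in electronic energy to -36.3 kcal/mol in free energy. This correction is made of +0.6 kcal/mol in zero-point energy and thermal enthalpy and +2.6 kcal/mol in the entropy term. Over 14,077 computed steps of every class in which one molecule becomes another (up to 26 non-hydrogen atoms), the corrections centre on a median of 0.0 kcal/mol, with four in five between -1.7 kcal/mol and +2.8 kcal/mol; for any such step of a class not counted here the electronic reaction energy stands as the estimate; margin 2.8 kcal/mol. For the 133 steps counted in this class alone the correction has a median of +3.5 kcal/mol and spans +2.4 kcal/mol to +4.0 kcal/mol in four cases of five; this step lies inside that range. Knowing the class sharpens the estimate: add 3.5 kcal/mol to the electronic reaction energy of a further step to reach the one in free energy, margin 1.1 kcal/mol, as far as that range reaches from the median; such a margin covers the correction alone and says nothing of how accurate either reaction energy is. Here the rule by the count of molecules leaves -39.5 kcal/mol as it stands, and the calculation gives -36.3 kcal/mol: a gap of 3.2 kcal/mol, outside that rule's margin of 2.8 kcal/mol. With the class known, -39.5 kcal/mol plus 3.5 kcal/mol comes to -36.0 kcal/mol, which leaves 0.3 kcal/mol to the computed -36.3 kcal/mol, inside the class's margin of 1.1 kcal/mol; here the class's rule comes nearer. This step's electronic reaction energy is better taken from ωB97M-V/def2-TZVP, which on the same geometries gives -50.7 kcal/mol.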